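Notes to self on one change to a nitrile imine cycloaddition. Start from the drawn structures. The dipole is `[CH:4]#[N+:5][N-:6]c1ccccc1` in both reactions, with a phenyl group on N6 and a hydrogen on C4. One alkene is `C=CCOC` and the other is `C=CNC(C)=O`. The methoxymethyl reaction as drawn: `c1ccc([N-:6][N+:5]#[CH:4])cc1.COC[CH:8]=[CH2:2]>>COC[C@H:8]1[CH:4]=[N:5][N:6](c2ccccc2)[CH2:2]1`. The acetamido reaction as drawn: `c1ccc([N-:6][N+:5]#[CH:4])cc1.CC(=O)N[CH:8]=[CH2:2]>>CC(=O)N[C@@H:8]1[CH:4]=[N:5][N:6](c2ccccc2)[CH2:2]1`. Both alkenes have a methylene end at C2 and one group at C8. In both reactions, C4-C8 forms, N6-C2 forms, C4-N5 drops to a double bond and C8-C2 drops to a single bond. The product ring holds five atoms: C2, C4, C8, N5 and N6. The only thing changed is the group on C8, and that group sits directly on an atom that gains a bond. In the methoxymethyl member a methylene carbon stands between C8 and the ether oxygen. In the acetamido member the amide nitrogen is bonded straight to C8.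

The forecaster reasoned that the methoxymethyl group would exert only a weak inductive pull on the double bond. The forecaster reasoned that the amide nitrogen would push its lone pair into the double bond and leave C8 with partial positive character. The forecaster argued that C4 would then be bonding to an electron-poor C8, and that N6 would be bonding to an electron-rich C2, a mismatched pairing. Forming C4-C8 should also sacrifice the conjugation of the nitrogen with the alkene. The amide group on C8 should stand in the way of the incoming dipole as well. The forecaster concluded that the methoxymethyl member would have the lower barrier, and it thought the ambiphilic nature of the dipole would keep the difference within bounds.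

Setting for the energies: the setting, unless another is named: electronic energy, ωB97M-V/def2-TZVP//B3LYP-D3(BJ)/def2-SVP, the gas phase, with a barrier measured from the separated molecules. The blind forecast that the methoxymethyl member would have the lower barrier holds: the barrier in electronic energy above the separated molecules at ωB97M-V/def2-TZVP//B3LYP-D3(BJ)/def2-SVP in the gas phase for the methoxymethyl member, 5.8 kcal/mol, is lower than that for the acetamido member, 7.8 kcal/mol. On the size of the difference, the blind forecast of 2.5 kcal/mol for the gap by which the methoxymethyl member would lie below the other, both barriers taken in electronic energy above the separated molecules at ωB97M-V/def2-TZVP//B3LYP-D3(BJ)/def2-SVP in the gas phase, came out 0.5 kcal/mol too large, which counts as a hit. Going from one member to the other, the barrier in electronic energy above the separated molecules at ωB97M-V/def2-TZVP//B3LYP-D3(BJ)/def2-SVP in the gas phase of the methoxymethyl member lies 2.0 kcal/mol below that of the acetamido member.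

Next, the two transition states, with the conventions fixed first: by bond order is meant the Wiberg bond order in the IAO basis, by charge the IAO charge, at B3LYP-D3(BJ)/def2-SVP. The transition state is early in both members. The two members are about the same in the mean share of their change in bond order that the two forming bonds have made, the charge on C4, the charge on N6 and the synchronicity, all at the transition state. Now the atoms of the old double bond. The group was changed on C8, and C8 is the alkene end of the C4-C8 bond. At that atom, the charge on C8 at the transition state of the methoxymethyl member, -0.14 e, is more negative than that at the transition state of the acetamido member, -0.05 e. At C2, the alkene end of the N6-C2 bond, the charge on C2 at the transition state of the acetamido member, -0.31 e, is more negative than that at the transition state of the methoxymethyl member, -0.28 e.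

Where the step ends, the reaction energy in electronic energy between the separate, relaxed molecules of the two sides at ωB97M-V/def2-TZVP//B3LYP-D3(BJ)/def2-SVP in the gas phase for the acetamido member, -64.6 kcal/mol, is higher than that for the methoxymethyl member, -69.2 kcal/mol. A second pair of barriers closes these notes: the barrier in electronic energy above the separated molecules at B3LYP-D3(BJ)/def2-SVP in the gas phase for the acetamido member, 5.0 kcal/mol, is higher than that for the methoxymethyl member, 2.6 kcal/mol.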